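Which bonds have to be made and which broken, and between which labelled atoms, in `[CH:6]#[N+:9][CH2-:1].CCOC[C:5]#[CH:2]>>CCOC[C:5]1=[CH:2][CH2:1][N:9]=[CH:6]1`? As drawn, from left to right, this step is a 1,3-dipolar cycloaddition of a nitrile ylide to an alkyne. You need two new bonds: C6-C5 and C1-C2. What do you start from? The ylide is a chain of three heavy atoms: C6, which carries one hydrogen, is triple-bonded to N9; N9 bears a formal positive charge and is joined to C1, a methylene end with a formal negative charge. The alkyne has C2 as its terminal carbon, with one hydrogen, triple-bonded to C5, and C5 carries the ethoxymethyl group. And what do you end with? A five-membered ring of C5, C2, C1, N9 and C6 that carries no formal charge. Is any bond gone? No bond breaks outright: the triple bond C6-N9 is a double bond in the ring, and the triple bond C5-C2 is a double bond there too. The comparison is of electronic energies in the gas phase; reaction energies are differences between the separate, relaxed molecules of the two sides; both levels are run on one set of geometries, from B3LYP-D3(BJ)/def2-SVP. This step's reaction energy reads -92.0 kcal/mol at M06-2X/def2-TZVP and -96.3 kcal/mol at ωB97M-V/def2-TZVP; the shift is -4.3 kcal/mol. In this class, with 296 steps counted, the shift has a median of -4.8 kcal/mol, eight of ten from -5.7 kcal/mol to -4.2 kcal/mol; this step is among those counted and lies inside that span. Given a further step of the class, the reaction energy at ωB97M-V/def2-TZVP is estimated as the one at M06-2X/def2-TZVP less 4.8 kcal/mol; 0.9 kcal/mol is the margin, as far as that span reaches from the median; the margin tells how well the one level can stand in for the other in this class, not how accurate either is. For this step the rule yields -92.0 kcal/mol less 4.8 kcal/mol, that is -96.8 kcal/mol, where ωB97M-V/def2-TZVP gives -96.3 kcal/mol, 0.5 kcal/mol away, inside the margin.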